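`c1ccc([CH:7]=[N+:9]=[N-:2])cc1.FC(F)[C:4]#[CH:5]>>FC(F)[C:4]1=[CH:5][C@@H:7](c2ccccc2)[N:9]=[N:2]1`

`[CH2:7]=[N+:9]=[N-:2].FC(F)[C:4]#[CH:5]>>FC(F)[C:4]1=[CH:5][CH2:7][N:9]=[N:2]1`

Each of the two reactions drawn here, read from left to right, is a 1,3-dipolar cycloaddition of a diazo compound to an alkyne.

The single change between the two structures lies on C7, the diazo carbon: the phenyl member carries a phenyl ring there, and the hydrogen member carries a hydrogen atom in that place. The diazo compound of the phenyl member is phenyldiazomethane, and that of the hydrogen member is diazomethane. The partner in both is the same terminal alkyne, with a hydrogen atom on C5 and a difluoromethyl group on C4. The diazo chain runs C7, N9, N2, with a positive formal charge on N9 and a negative one on N2. In both members two bonds form, C7-C5 and N2-C4, joining the ends of that chain to the two alkyne carbons. No bond breaks. C7-N9 drops to a single bond, and the triple bond C5-C4 drops to a double bond. The varied group sits directly on an atom that forms a new bond. Each product is a neutral five-membered ring of C4, C5, C7, N9 and N2, with N9 and N2 joined by a double bond. In the hydrogen member's product C7 is a methylene carbon; in the phenyl member's product it bears the phenyl ring and one hydrogen atom and is a stereocentre, drawn as one enantiomer.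

All barriers here are electronic energies in the gas phase; no lower barrier is named where the two lie within 1.0 kcal/mol; one set of geometries, from B3LYP-D3(BJ)/def2-SVP, serves both levels; the zero of both barriers is the separated molecules. At B3LYP/def2-SVP the barrier is 15.7 kcal/mol for the phenyl member and 14.1 kcal/mol for the hydrogen member, a gap of 1.6 kcal/mol with the hydrogen member as the lower. At B3LYP-D3(BJ)/def2-SVP, the phenyl member has a barrier of 9.5 kcal/mol and the hydrogen member one of 9.6 kcal/mol, a gap of 0.1 kcal/mol: too close to call. The phenyl member's barrier moves by -6.2 kcal/mol from B3LYP/def2-SVP to B3LYP-D3(BJ)/def2-SVP, the hydrogen member's by -4.5 kcal/mol; the hydrogen member's barrier less the phenyl member's makes a gap of -1.6 kcal/mol before the change and of +0.1 kcal/mol after, a move of 1.7 kcal/mol. Taking the counted pairs of the class together, 327 pairs of 313 reactions, a gap moves by 0.7 kcal/mol in the median where a barrier moves by 6.9 kcal/mol (sizes alone), and by 1.8 kcal/mol or less in eight pairs of ten; of the 238 pairs whose gap is called at B3LYP/def2-SVP, the order at B3LYP-D3(BJ)/def2-SVP is the same in 184, the reverse in 11 and too close to call in 43; this pair is among those counted. As for a further pair of this class, what the gap is at B3LYP/def2-SVP serves as the estimate at B3LYP-D3(BJ)/def2-SVP, and eight of ten stay within 1.8 kcal/mol of that; against a gap's 0.7 kcal/mol, a barrier's own median move is 6.9 kcal/mol: twice as much or more; these numbers leave aside how near either level comes to the truth. The gap of this pair moves by 1.7 kcal/mol, which lies within the 1.8 kcal/mol that covers eight cases of ten; the pair's order, called at B3LYP/def2-SVP, comes too close to call at B3LYP-D3(BJ)/def2-SVP.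

How often such an estimate holds was counted on some computed cases of the class; for further cases it may hold less often.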